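Let us begin with what the drawn structures give us. The diene `N#C/[CH:7]=[CH:8]/[CH:1]=[CH2:5]` carries a cyano group on C7, at one terminus, and its other terminus, C5, is a methylene end. The dienophile `CC(=O)/[CH:2]=[CH:4]/Cl` carries an acetyl group on C2 and a chlorine on C4. The two ends of each molecule differ, and that gives us a fork.

C5 can bond to C4 while C7 bonds to C2: that is the ortho pairing, where exo ortho is `N#C/[CH:7]=[CH:8]/[CH:1]=[CH2:5].CC(=O)/[CH:2]=[CH:4]/Cl>>CC(=O)[C@@H:2]1[C@@H:7](C#N)[CH:8]=[CH:1][CH2:5][C@H:4]1Cl` and endo ortho is `N#C/[CH:7]=[CH:8]/[CH:1]=[CH2:5].CC(=O)/[CH:2]=[CH:4]/Cl>>CC(=O)[C@H:2]1[C@@H:7](C#N)[CH:8]=[CH:1][CH2:5][C@@H:4]1Cl`. Or C5 can bond to C2 while C7 bonds to C4: that is the meta pairing, where exo meta is `N#C/[CH:7]=[CH:8]/[CH:1]=[CH2:5].CC(=O)/[CH:2]=[CH:4]/Cl>>CC(=O)[C@@H:2]1[CH2:5][CH:1]=[CH:8][C@@H:7](C#N)[C@H:4]1Cl` and endo meta is `N#C/[CH:7]=[CH:8]/[CH:1]=[CH2:5].CC(=O)/[CH:2]=[CH:4]/Cl>>CC(=O)[C@@H:2]1[CH2:5][CH:1]=[CH:8][C@H:7](C#N)[C@H:4]1Cl`. On every path, C5-C1, C8-C7 and C2-C4 each drop to a single bond, and C1-C8 rises to a double bond. At each transition state the reacting atoms form a ring of six atoms, with the diene s-cis.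

We have three questions for each path, then. How long are the two new bonds at the transition state? How far have they come? How high is the barrier from the common zero? Before we answer, two conventions go on the board. By bond order is meant the Wiberg bond order in the IAO basis, at B3LYP-D3(BJ)/def2-SVP. What follows is electronic energy at ωB97M-V/def2-TZVP on geometries from B3LYP-D3(BJ)/def2-SVP in the gas phase wherever nothing else is named, with each barrier counted from the separated molecules.

Take the exo ortho path. Its optimised structure has C5-C4 at 2.07 Å and C7-C2 at 2.45 Å at the transition state of the exo ortho path, and on average the two forming bonds stand at 36% of their change in bond order. The path comes to a barrier on the exo ortho path of 17.4 kcal/mol in electronic energy above the separated molecules at ωB97M-V/def2-TZVP//B3LYP-D3(BJ)/def2-SVP in the gas phase.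

Now the exo meta path. The saddle point shows C5-C2 at 2.25 Å and C7-C4 at 2.21 Å at the transition state of the exo meta path, and on average the two forming bonds stand at 37% of their change in bond order. This path has a barrier on the exo meta path of 18.5 kcal/mol in electronic energy above the separated molecules at ωB97M-V/def2-TZVP//B3LYP-D3(BJ)/def2-SVP in the gas phase.

We turn to the endo meta path. The optimised structure has C5-C2 at 2.22 Å and C7-C4 at 2.23 Å at the transition state of the endo meta path, and on average the two forming bonds stand at 37% of their change in bond order. Here the calculation arrives at a barrier on the endo meta path of 18.4 kcal/mol in electronic energy above the separated molecules at ωB97M-V/def2-TZVP//B3LYP-D3(BJ)/def2-SVP in the gas phase.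

That leaves the endo ortho path. Its saddle point shows C5-C4 at 2.05 Å and C7-C2 at 2.47 Å at the transition state of the endo ortho path, and on average the two forming bonds stand at 36% of their change in bond order. This path shows a barrier on the endo ortho path of 16.8 kcal/mol in electronic energy above the separated molecules at ωB97M-V/def2-TZVP//B3LYP-D3(BJ)/def2-SVP in the gas phase.

Let us set the paths side by side. Over all four we have a range of 1.7 kcal/mol between the lowest and the highest value of the barrier in electronic energy above the separated molecules at ωB97M-V/def2-TZVP//B3LYP-D3(BJ)/def2-SVP in the gas phase in the series. The barrier in electronic energy above the separated molecules at ωB97M-V/def2-TZVP//B3LYP-D3(BJ)/def2-SVP in the gas phase of the endo ortho path and that of the exo ortho path lie 0.6 kcal/mol apart, which counts as about the same. In the calculation, the endo ortho path and the exo ortho path lie too close to name a winner. Now hold the name endo and switch the pairing: from the endo meta path to the endo ortho path the barrier in electronic energy above the separated molecules at ωB97M-V/def2-TZVP//B3LYP-D3(BJ)/def2-SVP in the gas phase goes down by 1.6 kcal/mol, from 18.4 kcal/mol to 16.8 kcal/mol. Switching both pairing and name, from the endo ortho path to the exo meta path the barrier in electronic energy above the separated molecules at ωB97M-V/def2-TZVP//B3LYP-D3(BJ)/def2-SVP in the gas phase goes up by 1.7 kcal/mol, from 16.8 kcal/mol to 18.5 kcal/mol.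

What sets the transition states apart? Which of the two new bonds has come further on each path? At the transition state of the exo ortho path, C5-C4 is further along than C7-C2. Turning to endo ortho, C5-C4 is further along than C7-C2 at the transition state of the endo ortho path. On the meta side, C7-C4 and C5-C2 are about equally far along at the transition state of the endo meta path. For exo meta we look at the lengths: C5-C2 at the transition state of the exo meta path, 2.25 Å, is longer than C7-C4, 2.21 Å.

How evenly do the two bonds move on each path? In rising order of the synchronicity at the transition state: the endo ortho path, 0.69; the exo ortho path, 0.76; the endo meta path, 0.99, and the exo meta path, 1.00, about the same. And where do these saddle points stand on the way from reactants to products? The transition state is early in all four paths.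

Last, we come to the products of the four paths, with the new ring closed. In rising order of the reaction energy in electronic energy between the separate, relaxed molecules of the two sides at ωB97M-V/def2-TZVP//B3LYP-D3(BJ)/def2-SVP in the gas phase: the exo ortho path, -45.2 kcal/mol; the exo meta path, -43.5 kcal/mol, and the endo meta path, -43.2 kcal/mol, and the endo ortho path, -42.7 kcal/mol, about the same.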